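`CO[C:6](C(=[OH+])/[CH:7]=[CH:8]/C(C)(C)C)=[CH2:3]`

Bonds to make and break, by label: C3-C8, C3-C6 and C7-C8, all in `CO[C:6](C(=[OH+])/[CH:7]=[CH:8]/C(C)(C)C)=[CH2:3]>>CO[C+:6]1C(O)=[CH:7][C@@H:8](C(C)(C)C)[CH2:3]1`. The step drawn here, read from left to right, is a Nazarov cyclisation.

Start with the reactant, an open chain with a single positive charge. C3 is a methylene end, double-bonded to C6. C6 carries a methoxy group and is joined to a central carbon, which bears the oxygen of a protonated carbonyl group. The formal positive charge sits on that oxygen, and the oxygen has one hydrogen. From the central carbon the chain runs on to C7, which has one hydrogen and is double-bonded to C8. C8 also has one hydrogen and carries the tert-butyl group, and this double bond is drawn trans. So the central carbon stands between two carbon-carbon double bonds, and the chain ends are C3, with two hydrogens, and C8, with the tert-butyl group.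

Now the changes. C3-C8 is the new bond, and it is the one bond that forms. C3-C6 drops to a single bond. C7-C8 drops to a single bond. The central carbon keeps its oxygen, now through a single bond, as a hydroxyl group.

The product holds a new ring of five carbons: C3, C6, the hydroxyl carbon, C7 and C8. C6 now bears the methoxy group and the formal positive charge. The hydroxyl carbon has its double bond to C7. C8 is a new stereocentre with its hydrogen and tert-butyl group, and C3 is a ring methylene.

Counted from the reactant at its lowest located minimum; in this class one molecule passes through the saddle point; all at B3LYP-D3(BJ)/def2-SVP in the gas phase, the geometries and harmonic frequencies too. Vibrations keep half a quantum each even at absolute zero: the zero-point energy; its change on the way to the saddle point goes into the barrier. This reaction's barrier: 22.5 kcal/mol in electronic energy, 21.7 kcal/mol with zero-point energy; the correction is -0.8 kcal/mol. 133 reactions of the class are counted: their median correction is -0.8 kcal/mol, and four of five run from -1.0 kcal/mol to -0.5 kcal/mol. A margin of 0.3 kcal/mol around the electronic barrier less 0.8 kcal/mol took in at least four in five of these reactions: keep it for a further reaction. Here: 22.5 kcal/mol less 0.8 kcal/mol leaves 21.7 kcal/mol, against 21.7 kcal/mol computed: 0.0 kcal/mol apart, inside the margin.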